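`CC(C)C/[CH:4]=[CH:6]/[CH2:7][Se@@:5](C)=[O:8]`

An isobutyl group sits on C4, one end of the C4-C6 double bond, and the other end, C6, carries C7, a methylene carbon bonded to selenium. Se5 bears a methyl group and the oxygen O8. The reaction as drawn is `CC(C)C/[CH:4]=[CH:6]/[CH2:7][Se@@:5](C)=[O:8]>>CC(C)C[C@@H:4]([CH:6]=[CH2:7])[O:8][Se:5]C`. The step drawn here, read from left to right, is a [2,3]-sigmatropic rearrangement of an allylic sulfoxide or selenoxide (the Mislow-Evans type). In this step C4-O8 forms and C7-Se5 breaks. C6-C7 rises to a double bond, C4-C6 drops to a single bond and Se5-O8 drops to a single bond. The reacting atoms C4, C6, C7, Se5 and O8 form a ring of five atoms at the transition state.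

From the structures one would expect the C7-Se5 bond to cost little to break, because carbon-selenium bonds should be long and weak. The forecaster reasoned that the oxygen lone pair should be nucleophilic and should reach C4 easily through the ring. The forecaster judged that the isobutyl group on C4 would slightly stabilise partial positive character there. So the forecaster expected an easy step. The forecaster reasoned that the step would trade a selenium-oxygen double bond and a carbon-selenium bond for a carbon-oxygen bond and a selenium-oxygen single bond. It judged that the weak selenium-oxygen double bond and the strong new carbon-oxygen bond would make this exchange favourable, although a terminal alkene would replace an internal one. It expected the product to lie clearly below the reactant.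

Unless the sentence names something else, read every energy as electronic energy at ωB97M-V/def2-TZVP on geometries from B3LYP-D3(BJ)/def2-SVP in the gas phase and every barrier as measured from the reactant at its lowest located minimum. The climb to the saddle point comes to a 15.8 kcal/mol barrier above the reactant at its lowest located minimum, in electronic energy at ωB97M-V/def2-TZVP//B3LYP-D3(BJ)/def2-SVP in the gas phase. The blind forecast of 12.0 kcal/mol for the barrier in electronic energy above the reactant at its lowest located minimum at ωB97M-V/def2-TZVP//B3LYP-D3(BJ)/def2-SVP in the gas phase came out 3.8 kcal/mol too low. A second starting point is the minimum at the reactant end of the path, and from there the calculation gives a 15.3 kcal/mol barrier above the minimum at the reactant end of the path, in electronic energy at ωB97M-V/def2-TZVP//B3LYP-D3(BJ)/def2-SVP in the gas phase.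

The choice of functional and basis set changes the count as well. With the saddle point and the minima on both sides kept as optimised at B3LYP-D3(BJ)/def2-SVP, the barrier in electronic energy above the reactant at its lowest located minimum in the gas phase comes to 8.8 kcal/mol at B3LYP-D3(BJ)/def2-SVP, 15.9 kcal/mol at M06-2X/def2-TZVP, 13.4 kcal/mol at PBE0-D3(BJ)/def2-TZVP and 15.8 kcal/mol at ωB97M-V/def2-TZVP. Set against the geometry's own level, going from B3LYP-D3(BJ)/def2-SVP to M06-2X/def2-TZVP//B3LYP-D3(BJ)/def2-SVP, in electronic energy in the gas phase, raises the barrier, counted from the reactant at its lowest located minimum, by 7.1 kcal/mol. On the same footing, going from B3LYP-D3(BJ)/def2-SVP to PBE0-D3(BJ)/def2-TZVP//B3LYP-D3(BJ)/def2-SVP, in electronic energy in the gas phase, raises the barrier, counted from the reactant at its lowest located minimum, by 4.6 kcal/mol.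

Continuum solvent enters last. The barrier, counted from the reactant at its lowest located minimum, rises by 3.2 kcal/mol on the way from the gas phase into a conductor-like polarizable continuum model of acetonitrile, at B3LYP-D3(BJ)/def2-SVP, in electronic energy, and the barrier, counted from the reactant at its lowest located minimum, rises by 3.4 kcal/mol on the way from the gas phase into the SMD (solvation model based on density) continuum model of acetonitrile, at B3LYP-D3(BJ)/def2-SVP, in electronic energy. In the second solvent, the barrier, counted from the reactant at its lowest located minimum, rises by 1.7 kcal/mol on the way from the gas phase into a conductor-like polarizable continuum model of toluene, at B3LYP-D3(BJ)/def2-SVP, in electronic energy, and the barrier, counted from the reactant at its lowest located minimum, rises by 1.6 kcal/mol on the way from the gas phase into the SMD (solvation model based on density) continuum model of toluene, at B3LYP-D3(BJ)/def2-SVP, in electronic energy.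

The step leads to the product `C=C[C@H](CC(C)C)O[Se]C`. The path ends with a reaction energy of -13.3 kcal/mol between the minima at the two ends of the path, in electronic energy at ωB97M-V/def2-TZVP//B3LYP-D3(BJ)/def2-SVP in the gas phase. The geometry's own level gives a reaction energy of -16.2 kcal/mol between the minima at the two ends of the path, in electronic energy at B3LYP-D3(BJ)/def2-SVP in the gas phase. The step also has a reaction energy of -14.7 kcal/mol between the reactant and the product, each at its lowest located minimum, in electronic energy at ωB97M-V/def2-TZVP//B3LYP-D3(BJ)/def2-SVP in the gas phase. The blind forecast of -14.0 kcal/mol for the reaction energy in electronic energy between the reactant and the product, each at its lowest located minimum at ωB97M-V/def2-TZVP//B3LYP-D3(BJ)/def2-SVP in the gas phase came out 0.7 kcal/mol too high, which counts as a hit.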